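`CC(C)O[C:3](=[O:5])[CH:2]=[C:8]=[O:9].C[C:7]#[CH:10]>>CC(C)O[c:3]1[o:5][c:7](C)[cH:10][c:8](=[O:9])[cH:2]1`

`CC(C)O[C:3](=[O:5])[CH:2]=[C:8]=[O:9].FC(F)(F)[C:7]#[CH:10]>>CC(C)O[c:3]1[o:5][c:7](C(F)(F)F)[cH:10][c:8](=[O:9])[cH:2]1`

The two reactions drawn here belong to one class: read from left to right, each is a [4+2] cycloaddition of an alpha-oxoketene with an alkyne to a 4H-pyran-4-one.

Both reactions start from the same alpha-oxoketene. In it, C3 carries the isopropoxy group and is double-bonded to O5. C3 is also joined to C2, which bears one hydrogen and is double-bonded to C8, and C8 is in turn double-bonded to O9. The chain O5, C3, C2, C8 is the four-atom component, and its ends O5 and C8 are the atoms that meet the alkyne. The second partner is a terminal alkyne with the triple bond C7-C10, where C10 bears a hydrogen: propyne in the methyl member, trifluoropropyne in the trifluoromethyl member. In each reaction two bonds form, O5-C7 and C8-C10, and no bond breaks. In the drawn structures O5-C3 drops to a single bond, C2-C8 drops to a single bond, C3-C2 rises to a double bond, and C7-C10 drops to a double bond. The one group that is changed sits on C7: a methyl group in the methyl member, a trifluoromethyl group in the trifluoromethyl member. That group therefore stands directly on a reacting atom, the atom at which O5-C7 forms. Each product contains a six-membered ring with one oxygen atom. Its ring runs O5, C7, C10, C8, C2, C3; C8 carries O9 as a ketone oxygen, C3 keeps the isopropoxy group, and C7 keeps the varied group, giving a methyl pyranone in the methyl member and a trifluoromethyl pyranone in the trifluoromethyl member.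

No lower barrier is named where the two lie within 1.0 kcal/mol; for either member a barrier is the height above the separated molecules; both media use one set of geometries, optimised in the gas phase; every barrier below is an electronic energy at B3LYP-D3(BJ)/def2-SVP. The methyl member's barrier stands at 14.8 kcal/mol and the trifluoromethyl member's at 16.7 kcal/mol in the gas phase, a gap of 1.9 kcal/mol with the methyl member as the lower. In a conductor-like polarizable continuum model of toluene the barrier is 15.6 kcal/mol for the methyl member and 18.2 kcal/mol for the trifluoromethyl member: the two lie 2.6 kcal/mol apart, and the methyl member has the lower barrier. The methyl member's barrier moves by +0.8 kcal/mol from the gas phase to the conductor-like model of toluene, the trifluoromethyl member's by +1.5 kcal/mol: the gap (the trifluoromethyl member's barrier less the methyl member's) goes from +1.9 kcal/mol to +2.6 kcal/mol and so moves by 0.7 kcal/mol. Taking the counted pairs of the class together, 299 pairs of 216 reactions, the same change of medium moves a barrier by 1.4 kcal/mol in the median and a pair's gap by 0.2 kcal/mol, sizes without sign; eight of ten gaps move by 0.4 kcal/mol or less; where the gap is called in the gas phase, in 196 pairs, the order holds in the conductor-like model of toluene in 181, turns in none and is too close to call in 15; this pair is one of those counted. Where a further pair of the class comes in, the gap in the gas phase stands for the gap in the conductor-like model of toluene, give or take 0.4 kcal/mol in eight cases of ten; a barrier by itself moves by 1.4 kcal/mol in the median, at least twice as far as a gap (0.2 kcal/mol); none of these numbers says how accurate the continuum model is. Worked on this pair: a move of 0.7 kcal/mol, beyond the allowance of 0.4 kcal/mol; the pair's order holds: the methyl member has the lower barrier in the gas phase and in the conductor-like model of toluene.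

How often such an estimate holds was counted on some computed cases of the class; for further cases it may hold less often.

Outside that comparison, on the same geometries, the more reliable ωB97M-V/def2-TZVP gives gas-phase barriers of 22.6 kcal/mol for the methyl member and 25.0 kcal/mol for the trifluoromethyl member.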